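Which bonds have to be made and broken in `COC/[C:3](=[N:2]\C)[C:7](C)=[N+:9]=[N-:8]>>COC[c:3]1[n:2](C)[n:8][n:9][c:7]1C`? The step drawn here, read from left to right, is a ring closure of an alpha-diazoimine to a 1,2,3-triazole. N2-N8 is the one bond that has to be made, and as drawn no bond has to be broken. In the open-chain reactant, C3 carries a methoxymethyl group, is double-bonded to N2 and is singly bonded to C7. N2 is the imine nitrogen and carries a methyl group. C7 carries a second methyl group and is double-bonded to N9, the formally positive middle nitrogen of the diazo unit. N8 is the terminal nitrogen of that unit: formally negative, and bonded to N9 alone. Drawn with localised bonds, N2-C3 and C7-N9 drop to single bonds and C3-C7 rises to a double bond. What is new in the product is a five-membered ring of C3, N2, N8, N9 and C7, with no formal charges: N2 now bears C3, N8 and its methyl group, and N8 bears N2 and N9. Barriers from the reactant at its lowest located minimum, in electronic energy, in the gas phase, on geometries optimised at B3LYP-D3(BJ)/def2-SVP. Between B3LYP-D3(BJ)/def2-SVP and B3LYP-D3(BJ)/def2-TZVP this step's barrier moves by +0.9 kcal/mol: from 7.2 kcal/mol to 8.1 kcal/mol. Among the 80 steps of its class computed alike the median move is +1.0 kcal/mol; between +0.5 kcal/mol and +1.3 kcal/mol lie eight of ten: this step lies inside that span. Take the barrier at B3LYP-D3(BJ)/def2-SVP of a next step computed alike and add the median of its class; the barrier at B3LYP-D3(BJ)/def2-TZVP should lie within 0.5 kcal/mol of that: the sum lay that near in eight of ten or more of the steps counted. Taken as it is, this step's barrier at B3LYP-D3(BJ)/def2-SVP misses the one at B3LYP-D3(BJ)/def2-TZVP by 0.9 kcal/mol; the class's median added gives a sum of 8.2 kcal/mol, 0.1 kcal/mol away: within the allowance. This step is one of the 80 steps counted.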